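A methyl group and a propyl chain sit on one reacting carbon, and a dioxolane ring sits on another: `CCC/[C:5](C)=[S+:7]/[O-:3].C1COC([C:8]#[CH:6])O1>>CCC[C@:5]1(C)[S:7][O:3][C:8](C2OCCO2)=[CH:6]1`. As drawn, from left to right, this step is a 1,3-dipolar cycloaddition of a sulfine (a thiocarbonyl oxide) to an alkyne. In the sulfine, C5 carries the methyl group and the propyl chain and bears no hydrogen. C5 is double-bonded to S7, and S7 in turn carries O3. The drawing puts a formal plus charge on S7 and a formal minus charge on O3, so C5, S7 and O3 make up the reacting unit of this partner. The alkyne has a terminal triple bond between C6 and C8. C6 is the end carbon and carries one hydrogen. C8 is the inner carbon and carries the dioxolane ring, joined through the ring carbon that stands between the two ring oxygens. That ring carbon holds a hydrogen of its own, and neither of its oxygens is among the reacting atoms. Two bonds form in this step, and each links the two molecules: C5-C6 joins the substituted carbon of the sulfine to the end carbon of the alkyne, and O3-C8 joins the oxygen to the inner carbon, the one bearing the dioxolane ring. C5-S7 drops to a single bond. C6-C8 is a triple bond in the alkyne and a double bond in the product. The product has a new five-membered ring of C5, S7, O3, C8 and C6, with sulfur and oxygen side by side and no formal charges. C5 is now a stereocentre bearing the methyl group, the propyl chain, S7 and C6, and C8 bears O3 and the dioxolane ring. Counted from the complex of the two partners: electronic energies, gas phase, geometries from B3LYP-D3(BJ)/def2-SVP throughout. The barrier of this step: 27.1 kcal/mol at M06-2X/def2-TZVP; 27.0 kcal/mol at ωB97M-V/def2-TZVP; the move, -0.1 kcal/mol. The 40 steps of its class computed alike show -0.5 kcal/mol in the median for that change, eight of ten between -0.9 kcal/mol and 0.0 kcal/mol: this step lies inside that span. Between M06-2X/def2-TZVP and ωB97M-V/def2-TZVP the class's median move is small, -0.5 kcal/mol: on a next step of this class computed alike it is the allowance that counts: 0.5 kcal/mol around the barrier at M06-2X/def2-TZVP with the median added, as in eight of ten or more of these steps. Held against this step: the sum, 26.6 kcal/mol, lies 0.4 kcal/mol from the barrier at ωB97M-V/def2-TZVP, 27.0 kcal/mol: inside the allowance.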